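`C#[CH:1].C[C:4](=O)[C:2](N)=O`

C2-H1 and C4-C1 have to form, C1-H1 and C2-C4 have to break: that is the whole task in `C#[CH:1].C[C:4](=O)[C:2](N)=O>>C#[C:1][C:4](C)=O.N[CH:2]=O`. In this step a carbon-carbon bond forms, a carbon-hydrogen bond forms, a carbon-carbon bond breaks and a carbon-hydrogen bond breaks; the steps of its class, steps that start from two molecules, taken from a public data set and computed anew, all share this pattern of bonds between the same elements. In the steps of one class the same bonds change and the same ones share an atom; the members have at most 10 non-hydrogen atoms. What do you have on the left? One molecule is ethyne, `C#[CH:1]`: two carbons joined by a triple bond, each bearing one hydrogen, and at C1 that hydrogen is H1. The other is `C[C:4](=O)[C:2](N)=O`, with two carbonyl carbons joined by the single bond C2-C4. What sits on them? C4 is a ketone carbon, bearing a methyl group and a doubly bonded oxygen. C2 is an amide carbon, bearing a doubly bonded oxygen and an amino group. How are the reacting atoms arranged at the saddle point? C1, H1, C2 and C4 form a ring of four atoms, in that order round it. And on the right? Two molecules again. In `C#[C:1][C:4](C)=O` the new bond C4-C1 joins the ketone carbon to the alkyne, and C1 now bears C4 where it bore H1. In `N[CH:2]=O`, formamide, the new bond C2-H1 gives the amide carbon a hydrogen where it bore C4. The two barriers told here count from the separated molecules; in this class two molecules meet at the saddle point; all at B3LYP-D3(BJ)/def2-SVP in the gas phase, the geometries and harmonic frequencies too. The zero-point energy is the vibrational energy left at absolute zero; the saddle point's share less the starting point's is added to the electronic barrier. A correction of -2.3 kcal/mol leads from this step's barrier of 77.7 kcal/mol in electronic energy to 75.4 kcal/mol with zero-point energy. Counted over 85 of the class's steps, the correction has a median of -1.5 kcal/mol; the middle four fifths reach from -2.5 kcal/mol to -0.6 kcal/mol; the step told here lies inside that range. For a further step of the class: its electronic barrier less 1.5 kcal/mol, margin 1.0 kcal/mol: enough in at least four of five counted steps. Here: 76.2 kcal/mol with the median correction, 75.4 kcal/mol by the calculation: 0.8 kcal/mol apart, inside the margin.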